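What can be read off the structures before anything is computed? In `C[C:2]1=[CH:1]CC[CH:6]=[CH:4]1.FC(F)[CH:7]=[O:8]>>C[C:2]1=[CH:4][C@@H:6]2CC[C@H:1]1[O:8][C@H:7]2C(F)F`, a methyl group sits on C2, next to the reacting atoms C1 and C4, and two methylene groups link C1 to C6 around the ring. The other partner carries a difluoromethyl group on C7, the carbonyl carbon, and O8 is the carbonyl oxygen. As drawn, from left to right, this step is a hetero-Diels-Alder reaction of a diene with a heterodienophile.

What has to happen to the bonds? Two bonds form, C6-C7 and C1-O8. C2-C1 drops to a single bond, C6-C4 drops to a single bond, C7-O8 drops to a single bond, and C4-C2 rises to a double bond. The reacting atoms form a ring of six atoms at the transition state, and the path in question is the exo one, with the difluoromethyl group as the reference.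

How high should the barrier be, judging from structures alone? The forecaster reasoned that the ring would hold the diene in the shape it needs and spare it any conformational price. The forecaster thought that C7 would pair most naturally with C1. It reasoned that O8 on C1 would make a slightly inverted electronic match and add a little to the barrier. It expected the difluoromethyl group on C7 to make the carbonyl a good dienophile and to pull the barrier down considerably.

And how much energy should the step release? The forecaster reasoned that two pi bonds would become two sigma bonds. It expected a strong carbon-oxygen pi bond to be consumed and the bicyclic framework to take back some of the gain. The release should then be noticeably smaller than for an all-carbon counterpart.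

Before a number can answer either question, its terms must be fixed: unless the sentence names something else, read every energy as electronic energy at ωB97M-V/def2-TZVP on geometries from B3LYP-D3(BJ)/def2-SVP in the gas phase and every barrier as measured from the separated molecules.

How high, then, is the saddle point? The calculation finds a barrier of 20.1 kcal/mol above the separated molecules, in electronic energy at ωB97M-V/def2-TZVP//B3LYP-D3(BJ)/def2-SVP in the gas phase. The blind forecast of 22.0 kcal/mol for the barrier in electronic energy above the separated molecules at ωB97M-V/def2-TZVP//B3LYP-D3(BJ)/def2-SVP in the gas phase came out 1.9 kcal/mol too high, which counts as a hit.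

Is that bare electronic figure the only one to ask for? Zero-point energy brings a barrier of 22.1 kcal/mol above the separated molecules, in electronic energy with zero-point energy at ωB97M-V/def2-TZVP//B3LYP-D3(BJ)/def2-SVP in the gas phase. Enthalpy yields a barrier of 21.3 kcal/mol above the separated molecules, in enthalpy at ωB97M-V/def2-TZVP//B3LYP-D3(BJ)/def2-SVP in the gas phase. What of free energy at a fixed pressure? Going from electronic energy to free energy (harmonic, 1 atm) at B3LYP-D3(BJ)/def2-SVP in the gas phase raises the barrier, counted from the separated molecules, by 15.3 kcal/mol. The figure itself is a barrier of 35.4 kcal/mol above the separated molecules, in free energy (harmonic, 1 atm) at ωB97M-V/def2-TZVP//B3LYP-D3(BJ)/def2-SVP in the gas phase. Does the handling of the low modes matter? The alternative treatment yields a barrier of 35.9 kcal/mol above the separated molecules, in free energy (low modes after Grimme, 1 atm) at ωB97M-V/def2-TZVP//B3LYP-D3(BJ)/def2-SVP in the gas phase.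

One choice remains open. The standard state of a free energy for dissolved molecules is a fixed concentration of each species, the molar reference, in place of a fixed gas pressure. On that footing comes a barrier of 33.5 kcal/mol above the separated molecules, in free energy (harmonic, 1 M) at ωB97M-V/def2-TZVP//B3LYP-D3(BJ)/def2-SVP in the gas phase. Its counterpart is a barrier of 34.0 kcal/mol above the separated molecules, in free energy (low modes after Grimme, 1 M) at ωB97M-V/def2-TZVP//B3LYP-D3(BJ)/def2-SVP in the gas phase.

Where does the step lead? The path shows a reaction energy that comes to -20.4 kcal/mol between the minima at the two ends of the path, in electronic energy at B3LYP-D3(BJ)/def2-SVP in the gas phase. It also shows a reaction energy that comes to -24.2 kcal/mol between the minima at the two ends of the path, in electronic energy at ωB97M-V/def2-TZVP//B3LYP-D3(BJ)/def2-SVP in the gas phase. The calculation adds a reaction energy that comes to -27.5 kcal/mol between the separate, relaxed molecules of the two sides, in electronic energy at ωB97M-V/def2-TZVP//B3LYP-D3(BJ)/def2-SVP in the gas phase. The blind forecast of -17.0 kcal/mol for the reaction energy in electronic energy between the separate, relaxed molecules of the two sides at ωB97M-V/def2-TZVP//B3LYP-D3(BJ)/def2-SVP in the gas phase came out 10.5 kcal/mol too high.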